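Look at what is drawn here: `c1(COC(Cc2c3cc([c:1](cc3n(c2C)C(=O)c2ccc(Cl)cc2)[Cl:8])OC)=O)ccccc1.[O-:4][c:6]1ccccc1>>c1cc(ccc1)COC(Cc1c(C)n(c2c[c:1]([O:4][c:6]3ccccc3)c(OC)cc12)C(c1ccc(Cl)cc1)=O)=O.[Cl-:8]`. C1 carries the chlorine Cl8, and one ring neighbour of C1 carries a methoxy group while the other carries a hydrogen. What about the partner? The phenoxide has its negative charge on O4, which sits on C6. The substrate holds a second chlorine, on the aroyl group at the ring nitrogen, but the drawing leaves that one alone. Which bonds change as drawn? In the product C1-O4 is a new bond and C1-Cl8 is lost, with chloride as the other product. What happens here is an attack of an anionic nucleophile at a halogen-bearing aromatic carbon. What is open? How high is the barrier of this step, and does one saddle point carry one number or several?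

To answer, you need a convention: counting starts at the isolated molecules, with gas-phase electronic energy, where nothing else is named. The neural network potential OrbMol v2 yielded both energies and geometries. How high is it, then? The calculation gives the step a barrier of 7.2 kcal/mol above the isolated molecules, in electronic energy. A single starting conformer stands behind the barrier.

Now leave the bare electronic energy and go to free energy. Low modes need a word here: in the treatment after Grimme, each vibration's entropy lies between that of a harmonic oscillator and that of a free rotor, closer to the rotor the softer the vibration, while zero-point energy and enthalpy stay harmonic. With that treatment, this step has a barrier of 20.9 kcal/mol above the separated molecules, in free energy (298 K, 1 atm, Grimme's treatment of low modes). Free energy in place of electronic energy raises the barrier measured from the separate molecules by 13.7 kcal/mol.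

From where is the barrier counted? You can measure the saddle point against the separate molecules or against the two partners in contact. Return to electronic energy, and the second choice gives a barrier of 29.7 kcal/mol above the two partners' complex, in electronic energy. The electronic barrier is 22.5 kcal/mol higher from the two partners' complex than from the separated molecules. In free energy, the same choice gives a barrier of 29.4 kcal/mol above the two partners' complex, in free energy.

Where does the step go? This step has a -22.0 kcal/mol reaction energy between the path's two minima, with the products still together as one complex (a count from the complex of the reactants, not from the isolated molecules), in electronic energy. The potential was trained to match ωB97M-V/def2-TZVPD. A shift fitted to DFT on related steps lowered the energy of the saddle point by three tenths of a kcal/mol.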